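`C/[CH:8]=[CH:6]/[CH:5]=[CH2:1].C1CC1[CH:3]=[O:4]`

Notes to self, groups on the reacting atoms. C8, at one end of the diene, carries a methyl group; C1, at the other end, is a bare methylene end. C5 and C6, the inner diene carbons, each hold a single hydrogen. On the other partner, C3 is the aldehyde carbon: it bears one hydrogen, a cyclopropyl group and the double bond to O4. O4 is the carbonyl oxygen and carries no substituent.

The molecules: the diene is `[CH2:1]=[CH:5]/[CH:6]=[CH:8]/C`, a five-carbon open chain with double bonds at C1-C5 and C6-C8, linked through C5-C6. The C6-C8 double bond is drawn trans. The aldehyde is `O=CC1CC1`. The cyclopropyl ring has three carbons, and it passes through the reaction unchanged as drawn.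

The whole reaction, with labels: `C/[CH:8]=[CH:6]/[CH:5]=[CH2:1].C1CC1[CH:3]=[O:4]>>C[C@H:8]1[CH:6]=[CH:5][CH2:1][C@@H:3](C2CC2)[O:4]1`.

C1-C3 forms at the methylene end, joining it to the aldehyde carbon, and C8-O4 forms at the methyl-bearing end, joining it to the oxygen. In the same step, C5-C6 rises to a double bond, C1-C5 drops to a single bond, C6-C8 drops to a single bond, and C3-O4 drops to a single bond. No bond breaks. The transition state is endo, and its reacting atoms form a ring of six atoms.

The product is `C[C@H:8]1[CH:6]=[CH:5][CH2:1][C@@H:3](C2CC2)[O:4]1`, a six-membered ring of five carbons and one oxygen. Walking round it: O4, C8, C6, C5, C1, C3, and back to O4. The methyl group stays on C8, now a ring carbon bonded to O4. The cyclopropyl group stays on C3, also bonded to O4, so the two groups sit on the two ring carbons flanking the oxygen. C1 is now the ring methylene between C5 and C3. C3 and C8 each keep one hydrogen, and both are drawn as stereocentres.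

For this reaction's class there is a card, counted over 33 reactions that we computed ourselves; as drawn, each is a hetero-Diels-Alder reaction of a diene with a heterodienophile, and each has a path that joins its two ends; all of them are computed here along the path that takes the endo approach, and pair butadiene or a 1-substituted open-chain diene with an aliphatic aldehyde. The level is ωB97M-V/def2-TZVP//B3LYP-D3(BJ)/def2-SVP in the gas phase, the energies are electronic, and a barrier counts from the separated molecules. The card's barriers have a median of 26.2 kcal/mol; eight of ten lie between 22.6 kcal/mol and 29.4 kcal/mol. As an estimate for a member left out, the median of the others has a mean absolute error of 2.4 kcal/mol; for 55% of the members it lies within two kcal/mol. This reaction's own estimate, made without it, is 26.4 kcal/mol. Its calculated barrier is 25.7 kcal/mol. This barrier lies inside the span in which eight of ten of the card's barriers lie. The estimate missed by 0.7 kcal/mol, too high; that is smaller than the card's mean error of 2.4 kcal/mol. At the saddle point, C1-C3 measures 1.99 Å to 2.15 Å in eight of ten of the card's reactions, 2.06 Å by the card's estimate and 2.01 Å in the calculation; C8-O4 measures 1.87 Å to 2.05 Å in eight of ten of the card's reactions, 1.97 Å by the card's estimate and 2.04 Å in the calculation. The saddle point is central, judged by how far the bond changes have come.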